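Look at what sits on the reacting atoms in `n1c(n(CCC[C:5]#[CH:8])c2ncnc(N)c12)Sc1ccc(-n2cccc2)cc1.C1([N:9]=[N+:6]=[N-:3])CCCCC1>>n1(cccc1)-c1ccc(cc1)Sc1nc2c(ncnc2N)n1CCC[c:5]1[cH:8][n:3][n:6][n:9]1C1CCCCC1`. The alkyne stands at the tip of a chain of three methylene groups: C5 carries that chain and C8 carries only a hydrogen. The chain runs back to a ring nitrogen of a fused ring system. In the azide, N9 carries the cyclohexyl ring, N6 is the middle nitrogen and N3 is the terminal one. Two bonds must form: C8-N3 and C5-N9. In the product, the nitrogen with the cyclohexyl ring is bonded to the carbon with the chain. The reaction is a cycloaddition of an azide to a terminal alkyne that gives the 1,5-triazole.

The forecaster was shown the drawings, the bonds that change, the method and the questions, and no number. The forecaster reasoned that the fused ring system sat too far down the chain to affect C5 or C8. The barrier should be an ordinary one for an unactivated alkyne. It expected the cost of bending the azide and the alkyne to dominate that barrier. The forecaster reasoned that the azide could lie against the aromatic rings in the reactants. That contact should be partly lost at the saddle point, and that loss should add to the barrier. The forecaster reasoned that the cyclohexyl group and the chain would push C5 and N9 apart. C5-N9 should therefore be the longer forming bond at the saddle point, and C8-N3 should be the shorter one. Behind the energies and coordinates stands a neural network potential, OrbMol v2. The potential approximates ωB97M-V with def2-TZVPD. A small network trained on related steps at the potential's target DFT level corrected both geometries and energies.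

The optimised transition state has lengths of 2.02 Å for C8-N3 and 2.24 Å for C5-N9 in the transition state. On the bond to the terminal nitrogen, the guess of 2.03 Å for C8-N3 proved 0.01 Å too long. The forecast of 2.17 Å for C5-N9 turned out 0.07 Å too short. The product has C8-N3 of length 1.35 Å at the end of the path and a C5-N9 distance of 1.36 Å in the path's last minimum.

How much bonding is there at the transition state? GFN2-xTB provided the Wiberg bond orders and the charges. The transition state carries a bond order of 0.33 for C8-N3 at the saddle and a bond order of 0.22 for C5-N9. Inside the alkyne and the azide, the same structure has a bond order of 2.55 for C8-C5, a bond order of 1.50 for N9-N6 and a bond order of 1.99 for N6-N3.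

Which partner gives up charge? The substrate has given up electron density at the transition state, and the cyclohexyl azide has taken up electron density at the saddle point.

Now the energy. Gas-phase electronic energy is meant, counted from the complex of the two partners. This step carries an activation barrier of 25.2 kcal/mol. For the height of that climb, the blind forecast of 24.0 kcal/mol for the barrier turned out 1.2 kcal/mol too low. Where does the step finish? For the whole step the computation returns a reaction energy of -67.5 kcal/mol between the path's two minima. Only one starting arrangement and conformer of the partners was followed.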